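`N#Cc1ccc(N2C[C:8](=[O+:7][O-:4])C2)cc1`

The bonds to be made and broken, C8-O4 and C8-O7, lie among the labelled atoms of `N#Cc1ccc(N2C[C:8](=[O+:7][O-:4])C2)cc1>>N#Cc1ccc(N2C[C:8]3(C2)[O:7][O:4]3)cc1`. As drawn, from left to right, this step is a closure of a carbonyl oxide to a dioxirane. The reactant is a carbonyl oxide whose carbon, C8, is a member of a four-membered ring of three carbons and one nitrogen. C8 stands opposite the ring nitrogen, with a methylene group on either side of it. That nitrogen bears a benzene ring, and a cyano group stands para to the nitrogen on this benzene ring. C8 is drawn doubly bonded to O7, which carries a formal positive charge; O7 in turn bears O4, which carries a formal negative charge. In the step, the C8-O4 bond forms and C8-O7 drops to a single bond; no bond is drawn as breaking. The product is a dioxirane: a new three-membered ring of C8, O7 and O4, with C8 now shared between this ring and the four-membered one, and with both oxygens free of formal charge. The class here is one where one molecule passes through the saddle point; the barriers stand above the reactant at its lowest located minimum, and B3LYP-D3(BJ)/def2-SVP, gas phase, supplied energies, geometries and harmonic frequencies. At absolute zero the vibrations still hold energy, the zero-point energy; its change up to the saddle point corrects the electronic barrier. A barrier of 17.9 kcal/mol with zero-point energy stands beside this step's electronic barrier of 19.0 kcal/mol: the correction is -1.1 kcal/mol. Over 32 counted steps of the class: a median correction of -0.9 kcal/mol, -1.4 kcal/mol to -0.7 kcal/mol for four in five; this step's correction lies inside that range. A margin of 0.5 kcal/mol around the electronic barrier less 0.9 kcal/mol took in at least four in five of these steps: keep it for a further step. Here: 19.0 kcal/mol less 0.9 kcal/mol leaves 18.1 kcal/mol, against 17.9 kcal/mol computed: 0.2 kcal/mol apart, inside the margin.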